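The forecaster thought that the left-hand molecule of `C/[N+:4]([CH2-:2])=[CH:6]/C.C/[CH:3]=[CH:8]/CC#N>>C[N:4]1[CH2:2][C@H:3](C)[C@@H:8](CC#N)[C@@H:6]1C` would be a high-lying and electron-rich reactant, and that the right-hand one would be an ordinary alkyl-substituted alkene. As drawn, from left to right, this step is a 1,3-dipolar cycloaddition of an azomethine ylide to an alkene. Partner A is `[CH2-:2]/[N+:4](C)=[CH:6]\C`, which bears C2, N4 and C6, and partner B is `C/[CH:3]=[CH:8]/CC#N`, which bears C3 and C8.

As drawn, partner A has its formal negative charge on C2 and its formal positive charge on N4, and a double bond joins N4 to C6. C2 carries only hydrogens, while C6 and N4 each carry a methyl group. In partner B a double bond joins C3 and C8. C3 bears a methyl group and C8 bears a cyanomethyl arm, which places the cyano group one carbon away from the reacting atom. Two bonds form, C2-C3 and C6-C8, and a five-membered ring closes through N4, C2, C3, C8 and C6. C8-C3 drops to a single bond, and C6-N4 drops to a single bond. The path treated here is the exo one.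

The forecaster reasoned that the cyano group would pull only mildly through the bonds. It thought that the cyano group would do little to lower the pi orbitals of partner B, and that no conjugating group would help at either reacting carbon. Partner B should therefore be a sluggish reactant, with a substituent on each of its reacting carbons. The forecaster expected a barrier above that of bare ethylene and short of what a truly poor partner would need.

The forecaster also expected the two forming bonds to differ in length. It argued that C2 would be the more exposed and more strongly charged end, and that C2-C3 should be the shorter bond. C6-C8 should be the longer one because of the methyl group on C6 and the cyanomethyl arm on C8. The forecaster concluded that so reactive a partner and so strongly exothermic a reaction should place the transition state early, with both distances still long and the ring only sketched.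

Turning to the calculation, unless the sentence names something else, read every energy as electronic energy at ωB97M-V/def2-TZVP on geometries from B3LYP-D3(BJ)/def2-SVP in the gas phase and every barrier as measured from the complex of the two partners. The frontier orbitals come first, and the computed partners have the HOMO of partner A at -4.1 eV at B3LYP-D3(BJ)/def2-SVP and the LUMO of partner B at -0.2 eV at B3LYP-D3(BJ)/def2-SVP. The gap from the HOMO of partner A to the LUMO of partner B at B3LYP-D3(BJ)/def2-SVP, 3.9 eV, is smaller than the gap from the HOMO of partner B to the LUMO of partner A at B3LYP-D3(BJ)/def2-SVP, 7.6 eV.

How high is the climb from the complex to the saddle point? The calculation gives a 6.8 kcal/mol barrier at ωB97M-V/def2-TZVP//B3LYP-D3(BJ)/def2-SVP in the gas phase, in electronic energy, above the complex of the two partners. The blind forecast of 16.0 kcal/mol for the barrier in electronic energy above the complex of the two partners at ωB97M-V/def2-TZVP//B3LYP-D3(BJ)/def2-SVP in the gas phase turned out 9.2 kcal/mol too high.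

The saddle point has a single imaginary frequency of 308i cm-1, and the path has a single stage. What does it cost to bring each partner into its shape at that point? The electronic distortion energy of partner A at B3LYP-D3(BJ)/def2-SVP in the gas phase, 8.1 kcal/mol, and that of partner B, 8.7 kcal/mol, are about the same. Set against this cost is an electronic interaction energy of -19.3 kcal/mol between the two distorted partners at the transition state at B3LYP-D3(BJ)/def2-SVP in the gas phase. From the saddle point the path runs on to the product, with a reaction energy of -66.2 kcal/mol at ωB97M-V/def2-TZVP//B3LYP-D3(BJ)/def2-SVP in the gas phase, in electronic energy, between the minima at the two ends of the path.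

The geometry of the saddle point comes next. The optimised structure has a C6-C8 distance of 2.47 Å at the transition state. The forecast of 2.36 Å for C6-C8 turned out 0.11 Å too short, which counts as a hit. The same structure has a C2-C3 distance of 2.43 Å. The forecast of 2.22 Å for C2-C3 turned out 0.21 Å too short. At the other end of the path stand a C6-C8 distance of 1.55 Å at the product end of the path and a C2-C3 distance of 1.54 Å.

For the bonds themselves, the charges are IAO charges and the bond orders are of Wiberg's kind, in the IAO basis, at B3LYP-D3(BJ)/def2-SVP. How far have they come at the saddle point? The computed structure has C6-C8 with a bond order of 0.25 at the transition state and C2-C3 with a bond order of 0.29. Its remaining bonds in the reacting ring show C8-C3 with a bond order of 1.60, C6-N4 with a bond order of 1.32 and C2-N4 with a bond order of 1.30. On average the two forming bonds stand at 26% of their change in bond order. At the transition state, C2-C3 and C6-C8 are about equally far along, with a synchronicity of 0.95 at the transition state. As to the place of the saddle point along the path, the blind forecast that the transition state would be early holds: the saddle point is early.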